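Student: How high is the barrier of this step, and how much does that number differ from one level of theory to another?

Tutor: Start with the bonds that have to be made and broken, and read them off the reaction as drawn: `[NH2+]=[C-:3][NH2:9].[H]/[N:10]=[CH:5]/[CH2:4][CH2:7]C>>[H]/[N:9]=[C:3](\N)[CH2:4][CH:5]([NH2:10])[CH2:7]C`. Three bonds form: C4-C3, C5-C7 and N10-H9. Two bonds break: C4-C7 and N9-H9. In addition, C3-N9 rises to a double bond, while C5-N10 and the bond from C3 to its other nitrogen each drop to a single bond.

Now go through the atoms one at a time. On the left, C3 carries the formal negative charge, and the nitrogen joined to it by the double bond carries the formal positive charge. N9 stands on its other side. In the product, C3 is bonded to C4, to N9 by a double bond, and to the other nitrogen, and no formal charges remain. The chain of the second molecule is rearranged as well. C7, with its methyl group, starts on C4 and ends on C5, the carbon that carried the double bond to N10. H9 starts on N9 and ends on N10. Two molecules have become one open chain.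

All of these changes belong to the same step, and at its saddle point the reacting atoms form a ring of seven atoms. That saddle point and the minima on both sides were optimised at B3LYP-D3(BJ)/def2-SVP in the gas phase. Every other level below is a single point on those geometries. Two questions are open. How high does the saddle point stand above the separated molecules at the level of the geometries? And what number does each of the other levels give on the same structures?

For the energies, unless something else is named, an energy here is an electronic energy at B3LYP-D3(BJ)/def2-SVP in the gas phase, and a barrier is counted from the separated molecules. For the saddle point the calculation gives a 52.8 kcal/mol barrier in electronic energy above the separated molecules at B3LYP-D3(BJ)/def2-SVP in the gas phase.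

Next comes the level that keeps the basis set and leaves out the dispersion term. The single point there returns a 58.7 kcal/mol barrier in electronic energy above the separated molecules at B3LYP/def2-SVP//B3LYP-D3(BJ)/def2-SVP in the gas phase. What does the term itself contribute? At B3LYP-D3(BJ)/def2-SVP, in electronic energy, the D3(BJ) dispersion term lowers the barrier, counted from the separated molecules, by 5.8 kcal/mol.

The two remaining levels share one basis set, a different one from that of the geometries, and each has a functional of its own. One of them puts the step at a 61.9 kcal/mol barrier in electronic energy above the separated molecules at M06-2X/def2-TZVP//B3LYP-D3(BJ)/def2-SVP in the gas phase. Set against B3LYP-D3(BJ)/def2-SVP, M06-2X/def2-TZVP//B3LYP-D3(BJ)/def2-SVP raises the barrier, counted from the separated molecules, by 9.1 kcal/mol, both in electronic energy in the gas phase.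

The other yields a 64.5 kcal/mol barrier in electronic energy above the separated molecules at ωB97M-V/def2-TZVP//B3LYP-D3(BJ)/def2-SVP in the gas phase. Set against B3LYP-D3(BJ)/def2-SVP, ωB97M-V/def2-TZVP//B3LYP-D3(BJ)/def2-SVP raises the barrier, counted from the separated molecules, by 11.6 kcal/mol, both in electronic energy in the gas phase.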